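Let us begin with what the two paths share. Both start from the same two molecules, the azide `Clc1cccc([N:6]=[N+:7]=[N-:4])c1` and the alkyne `FC(F)C[C:2]#[CH:9]`. We read the azide along its chain: N6 carries the chlorophenyl ring, N7 stands in the middle with the formal positive charge, and N4 is the terminal nitrogen with the formal negative charge. In the alkyne, C2 carries the difluoroethyl chain, C9 carries its hydrogen, and a triple bond joins the two carbons. Whichever way the pair meets, the outline is the same: N6 and N4 each take one alkyne carbon, and a five-membered ring closes, with three nitrogens and two carbons in it. No atom leaves, and the chlorophenyl ring and the difluoroethyl chain come along as they are.

The fork lies in which nitrogen takes which carbon. On one path the substituted carbon goes to the terminal nitrogen: `Clc1cccc([N:6]=[N+:7]=[N-:4])c1.FC(F)C[C:2]#[CH:9]>>FC(F)C[c:2]1[n:4][n:7][n:6](-c2cccc(Cl)c2)[cH:9]1`. Here N6-C9 forms and N4-C2 forms, and the product is `FC(F)C[c:2]1[cH:9][n:6](-c2cccc(Cl)c2)[n:7][n:4]1`, with C9 standing between N6 and C2 in the ring. On the other path the substituted carbon goes to the substituted nitrogen: `Clc1cccc([N:6]=[N+:7]=[N-:4])c1.FC(F)C[C:2]#[CH:9]>>FC(F)C[c:2]1[n:6](-c2cccc(Cl)c2)[n:7][n:4][cH:9]1`. Here N6-C2 forms and N4-C9 forms, and the product is `FC(F)C[c:2]1[cH:9][n:4][n:7][n:6]1-c1cccc(Cl)c1`, with N6 bonded directly to C2.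

Three questions go on the board. How far have the new bonds come at each transition state? How high is each barrier? And what, if anything, sets the two transition states apart?

To talk about progress we need a yardstick: bond orders are Wiberg bond orders in the IAO basis, at B3LYP-D3(BJ)/def2-SVP.

Take the substituted carbon at terminal nitrogen path. Two new bonds are forming there, N6-C9 and N4-C2, and we ask how much of the way each has gone. N6-C9 has covered 22% of the way to its product bond order at the transition state of the substituted carbon at terminal nitrogen path, and N4-C2 has covered 23% of the way to its product bond order. Does one of the two run ahead of the other? N4-C2 and N6-C9 are about equally far along at the transition state of the substituted carbon at terminal nitrogen path.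

Now the substituted carbon at substituted nitrogen path, with the carbons exchanged. Here the carbon that meets N6 is C2, and the carbon that meets N4 is C9. N6-C2 has covered 20% of the way to its product bond order at the transition state of the substituted carbon at substituted nitrogen path, and N4-C9 has covered 26% of the way to its product bond order.

With both structures on the board we can ask for the heights. Unless the sentence names something else, read every energy as electronic energy at ωB97M-V/def2-TZVP on geometries from B3LYP-D3(BJ)/def2-SVP in the gas phase and every barrier as measured from the separated molecules. Each path has its barrier, and in the calculation the barrier in electronic energy above the separated molecules at ωB97M-V/def2-TZVP//B3LYP-D3(BJ)/def2-SVP in the gas phase on the substituted carbon at substituted nitrogen path, 19.7 kcal/mol, and that on the substituted carbon at terminal nitrogen path, 19.9 kcal/mol, are about the same. Put as one gap, the barrier in electronic energy above the separated molecules at ωB97M-V/def2-TZVP//B3LYP-D3(BJ)/def2-SVP in the gas phase of the substituted carbon at terminal nitrogen path and that of the substituted carbon at substituted nitrogen path lie 0.2 kcal/mol apart, which counts as about the same. Where does that leave the fork? The substituted carbon at substituted nitrogen path and the substituted carbon at terminal nitrogen path lie too close to name a winner.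

We turn to the third question, one quantity at a time. How much of the bond change has each transition state made on the whole? As computed, the mean share of their change in bond order that the two forming bonds have made at the transition state of the substituted carbon at substituted nitrogen path, 23%, and that at the transition state of the substituted carbon at terminal nitrogen path, 22%, are about the same. Where do these structures lie along their paths? The transition state is early in both paths. How evenly do the two new bonds share the change within each structure? The synchronicity is the number for that, and the synchronicity at the transition state of the substituted carbon at terminal nitrogen path, 0.98, is larger than that at the transition state of the substituted carbon at substituted nitrogen path, 0.88.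

Beyond the transition states stand the two products drawn above. In the calculation, the reaction energy in electronic energy between the separate, relaxed molecules of the two sides at ωB97M-V/def2-TZVP//B3LYP-D3(BJ)/def2-SVP in the gas phase on the substituted carbon at terminal nitrogen path, -73.0 kcal/mol, is lower than that on the substituted carbon at substituted nitrogen path, -70.7 kcal/mol.

One pair of numbers remains, the barriers at the level that gave the geometries. Side by side, the barrier in electronic energy above the separated molecules at B3LYP-D3(BJ)/def2-SVP in the gas phase on the substituted carbon at substituted nitrogen path, 13.7 kcal/mol, and that on the substituted carbon at terminal nitrogen path, 13.7 kcal/mol, are about the same.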